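Let us put the step on the board and read it from left to right: `O[C@H]1[C@H](C)[C@]23CCC(=O)[C@H]2[C@](C)([C@H](OC(=O)CNC(=O)Nc2cc(Cl)cc(Cl)c2)C[C@]1(C=C)C)[C@@H](C[CH2:1]3)C.c1c2C([N:6](C(c2ccc1)=O)[O:8])=O>>C1[C@]([C@@H](O)[C@H](C)[C@@]23[CH:1]C[C@H]([C@@]([C@@H]1OC(CNC(Nc1cc(Cl)cc(c1)Cl)=O)=O)([C@@H]2C(=O)CC3)C)C)(C=C)C.c1cccc2C([N:6]([OH:8])C(c21)=O)=O`.

The forecaster thought of an electrophilic oxygen-centred radical meeting an unactivated secondary ring methylene. The forecaster saw the drawings, the bonds that change, the method and what was asked, and no number. The drawing shows a hydrogen atom transfer to the phthalimide N-oxyl radical. Reading the drawing ourselves, we see O8 as the radical centre on N6 in the phthalimide oxyl, and C1 as a ring carbon carrying H1 in the substrate. C1-H1 breaks and H1-O8 forms, and in the products C1 is the radical centre and O8 carries the former H1.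

The forecaster reasoned that C1 had only alkyl neighbours, so the developing radical would get no help from a carbonyl or a vinyl group or a heteroatom lone pair. The forecaster argued that the new oxygen-hydrogen bond would be weaker than a secondary carbon-hydrogen bond, so the step should be uphill. The forecaster thought the polar effect would help somewhat, but the neighbouring quaternary centre should hinder approach to C1. The forecaster reasoned that the bound partners would give up part of their attraction when the oxygen was forced into a nearly linear approach to the hydrogen, and that this would raise the barrier. Because the step should be uphill, the forecaster expected a late transition state with the hydrogen somewhat past the centre of its transfer. The forecaster expected C1-H1 to be stretched from its normal length, and it expected H1-O8 to be short though longer than in the final hydroxyl.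

Now we need heights on the board. Energies are gas-phase electronic energy, measured from the complex of both partners. Structures and energies rest on a neural network potential named OrbMol v2. The potential imitates ωB97M-V/def2-TZVPD. Electronic energies were corrected by a small network taught on related steps at the potential's target DFT level. So how high is the climb for this hydrogen? The calculation returns a barrier that comes to 34.9 kcal/mol. The blind guess of 18.0 kcal/mol for the barrier was 16.9 kcal/mol too low. Next on the board comes an energy of reaction of 19.7 kcal/mol between the path's two minima, with the products together as one complex. One arrangement and conformer of the partners was followed, and a lower one may exist.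

Let us turn to the atoms around H1. On the carbon side, the reactant has C1-H1 at 1.09 Å in the path's first minimum. The saddle point shows C1-H1 of length 1.34 Å. The forecast of 1.32 Å for C1-H1 ended up 0.02 Å too short.

O8 is bonded to N6 in both the oxyl and the hydroxy imide, and that bond deserves a look across the three pictures. The reactant side has an N6-O8 separation of 1.25 Å at the path's start, the transition state N6-O8 at 1.33 Å at the saddle and the product side N6-O8 at 1.36 Å in the path's last minimum.

That leaves the oxygen side of H1. The product carries an H1-O8 distance of 0.97 Å at the path's end. The transition state has an H1-O8 separation of 1.23 Å. The guess of 1.18 Å for H1-O8 lay 0.05 Å too short. The electronic energies hold no zero-point energy, while a hydrogen moves in this step. A hydrogen bond that is not drawn joins a hydrogen on nitrogen that stays on its atom to a carbonyl oxygen (two bonds from N6) at all three points.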